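Which bonds have to be made and broken, atom by atom, in `COC(=O)[c:10]1[n:4][n:9][cH:3][n:5][n:8]1.c1csc([C:1]#[CH:11])c1>>COC(=O)[C@@:10]12[N:4]=[N:9][C@@H:3]([N:5]=[N:8]1)[C:1](c1cccs1)=[CH:11]2`?

The step drawn here, read from left to right, is a Diels-Alder reaction of an azine with an alkyne.

Two bonds have to form: C10-C11 and C3-C1. No bond has to break outright, and the other changes are changes of bond order between atoms that stay joined.

The azine is `COC(=O)[c:10]1[n:4][n:9][cH:3][n:5][n:8]1`, a six-membered ring of four nitrogens and two carbons that runs C10, N4, N9, C3, N5, N8 and back to C10. The two ring carbons stand opposite each other, with two nitrogens on each path between them. C10 carries a methyl ester group, and C3 carries a hydrogen.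

The alkyne is `[CH:11]#[C:1]c1cccs1`. Its end carbon C11 carries a hydrogen, and C1 carries a thiophene ring, attached at a ring carbon next to sulfur.

The new bond C10-C11 joins the ester-bearing ring carbon to the hydrogen-bearing end of the alkyne. The new bond C3-C1 joins the hydrogen-bearing ring carbon to the thiophene-bearing alkyne carbon.

Each of C10-N8, C10-N4, N5-C3 and N9-C3 drops to a single bond. Each of N8-N5 and N4-N9 rises to a double bond. The triple bond C11-C1 drops to a double bond.

The product `COC(=O)[C@:10]12[CH:11]=[C:1](c3cccs3)[C@H:3]([N:5]=[N:8]1)[N:9]=[N:4]2` is bicyclic. C10 and C3 are its bridgeheads, linked by three bridges of two atoms each: N4 with N9, N8 with N5, and C11 with C1.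

The geometries come from B3LYP-D3(BJ)/def2-SVP and stay the same at both levels; electronic energies in the gas phase are used throughout; by reaction energy is meant the difference between the separate, relaxed molecules of the two sides.

This step's reaction energy is -45.0 kcal/mol at B3LYP-D3(BJ)/def2-SVP and -40.3 kcal/mol at B3LYP-D3(BJ)/def2-TZVP; the shift is +4.7 kcal/mol.

Over 182 counted steps of this class, the shift has a median of +5.2 kcal/mol, eight of ten from +4.1 kcal/mol to +6.1 kcal/mol; this step is among those counted and lies inside that span.

As to a further step of the class, the class's rule gives that step's reaction energy at B3LYP-D3(BJ)/def2-TZVP as the one at B3LYP-D3(BJ)/def2-SVP plus 5.2 kcal/mol, give or take 1.1 kcal/mol, as far as that span reaches from the median; the margin is on the shift between the two levels alone, not on how accurate either level is.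

Worked on this step, -45.0 kcal/mol plus 5.2 kcal/mol makes -39.8 kcal/mol, against -40.3 kcal/mol at B3LYP-D3(BJ)/def2-TZVP, 0.5 kcal/mol away, inside the margin; without the median shift the two values lie 4.7 kcal/mol apart.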